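The diene `[CH2:1]=[CH:6][CH:3]=[CH2:4]` carries no substituent at all: C1 and C4 are its two methylene ends, and C6 and C3 are the inner carbons between them. Its partner `[CH2:9]=[CH:2]C(N)=O` carries an amide group on C2, one of the two carbons of its double bond, while C9, the other carbon of that double bond, is a bare methylene end. The nitrogen and the oxygen of the amide both sit on the carbonyl carbon, and that carbon is bonded directly to C2. Written with labels, the reaction is `[CH2:1]=[CH:6][CH:3]=[CH2:4].NC(=O)[CH:2]=[CH2:9]>>NC(=O)[C@H:2]1[CH2:4][CH:3]=[CH:6][CH2:1][CH2:9]1`.

Two bonds form, C1-C9 and C4-C2. C6-C3 rises to a double bond, C1-C6 drops to a single bond, C3-C4 drops to a single bond, and C9-C2 drops to a single bond. The product is a ring of six carbon atoms that holds the amide group on C2, with C2 bonded to C4 and C9 in the ring. Both paths make these same bonds. They go by different names: the endo path ends in `NC(=O)[C@H:2]1[CH2:4][CH:3]=[CH:6][CH2:1][CH2:9]1` and the exo path ends in `NC(=O)[C@@H:2]1[CH2:4][CH:3]=[CH:6][CH2:1][CH2:9]1`, two drawings that are mirror images, though the hand drawn is arbitrary and each path gives both enantiomers. In each path the reacting atoms of the transition state form a ring of six atoms, and the shape of the diene is s-cis.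

The forecaster reasoned that the amide group on C2 was the only element to separate the two paths. The forecaster reasoned that the endo arrangement would set the carbonyl carbon near the inner carbons C6 and C3. The forecaster expected a small orbital overlap and a favourable contact there. The forecaster judged that the amide was a relatively poor acceptor, and that this contact would be slight. The forecaster argued that the cost of the endo arrangement should be very small for an open-chain diene. The forecaster expected that the endo path would have the lower barrier.

The level is ωB97M-V/def2-TZVP//B3LYP-D3(BJ)/def2-SVP in the gas phase and the energies are given in electronic energy, unless something else is named; a barrier is counted from the separated molecules. The blind forecast that the endo path would have the lower barrier does not hold: the barrier in electronic energy above the separated molecules at ωB97M-V/def2-TZVP//B3LYP-D3(BJ)/def2-SVP in the gas phase on the endo path, 17.8 kcal/mol, and that on the exo path, 17.3 kcal/mol, are about the same.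

Set side by side, the barrier in electronic energy above the separated molecules at ωB97M-V/def2-TZVP//B3LYP-D3(BJ)/def2-SVP in the gas phase of the exo path and that of the endo path lie 0.5 kcal/mol apart, which counts as about the same. For the two names of the fork, the exo path and the endo path lie too close to name a winner.

What do the two transition states look like in their bonds and charges? The bond orders are of Wiberg's kind, in the IAO basis and the charges are IAO charges, at B3LYP-D3(BJ)/def2-SVP. Bond by bond and atom by atom, the two paths are about the same in the share of its change in bond order that C1-C9 has made, the share of its change in bond order that C4-C2 has made, the charge on C1, the charge on C4, the charge on C9 and the charge on C2, all at the transition state. As for the position along each path, the transition state is early in both paths.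

Beyond the saddle points, both paths close the ring and reach their products: the reaction energy in electronic energy between the separate, relaxed molecules of the two sides at ωB97M-V/def2-TZVP//B3LYP-D3(BJ)/def2-SVP in the gas phase on the endo path, -46.7 kcal/mol, and that on the exo path, -46.7 kcal/mol, are about the same. One further pair of barriers belongs to the same structures: the barrier in electronic energy above the separated molecules at B3LYP-D3(BJ)/def2-SVP in the gas phase on the endo path, 11.4 kcal/mol, and that on the exo path, 11.0 kcal/mol, are about the same.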